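Start with what the two drawn molecules carry. The diene `[CH2:4]=[CH:9][CH:3]=[CH2:1]` has nothing but hydrogens on its four carbons, with C4 and C1 as its methylene ends and C9 and C3 in the middle. The alkene `[CH2:6]=[CH:8]C(N)=O` has a primary amide group on C8, while C6 is a plain methylene end. In the product `NC(=O)[C@H]1CC=CCC1` the amide sits on a ring carbon of a cyclohexene.

To get there, C4-C6 forms and C1-C8 forms. C9-C3 rises to a double bond. C4-C9 drops to a single bond, C3-C1 drops to a single bond, and C6-C8 drops to a single bond. At the transition state the reacting atoms form a ring of six atoms, endo, with the diene s-cis.

How high is the climb to that saddle point? And from where is it counted, given that two molecules have to meet? A convention comes in front of any figure: unless something else is named, an energy here is an electronic energy at ωB97M-V/def2-TZVP on geometries from B3LYP-D3(BJ)/def2-SVP in the gas phase, and a barrier is counted from the separated molecules.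

On that footing the optimised saddle point stands for a barrier of 17.8 kcal/mol in electronic energy above the separated molecules at ωB97M-V/def2-TZVP//B3LYP-D3(BJ)/def2-SVP in the gas phase.

What does the same saddle point give if the two partners are taken as already sitting in a complex? Then the calculation finds a barrier of 18.9 kcal/mol in electronic energy above the complex of the two partners at ωB97M-V/def2-TZVP//B3LYP-D3(BJ)/def2-SVP in the gas phase.

How far apart do the two starting points lie at the level used for the geometries? There, counted from the complex of the two partners the barrier in electronic energy at B3LYP-D3(BJ)/def2-SVP in the gas phase is 2.0 kcal/mol higher than counted from the separated molecules. Keep basis-set superposition in mind: with a double-zeta basis, partners that sit close use each other's basis functions, so the complex and the saddle point both come out a few kcal/mol too low relative to the separated molecules.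

What do other levels make of the very same geometries? Side by side, on the geometries optimised at B3LYP-D3(BJ)/def2-SVP, the saddle point's and those of the minima on both sides, the barrier in electronic energy above the separated molecules in the gas phase comes to 11.4 kcal/mol at B3LYP-D3(BJ)/def2-SVP, 20.5 kcal/mol at B3LYP/6-31G(d), 9.5 kcal/mol at PBE0-D3(BJ)/def2-SVP, 15.4 kcal/mol at ωB97X-D/def2-SVP and 17.8 kcal/mol at ωB97M-V/def2-TZVP.

Each of these can also be read as a shift against the geometry's own level. In one case, going from B3LYP-D3(BJ)/def2-SVP to B3LYP/6-31G(d)//B3LYP-D3(BJ)/def2-SVP, in electronic energy in the gas phase, raises the barrier, counted from the separated molecules, by 9.1 kcal/mol. For the next, going from B3LYP-D3(BJ)/def2-SVP to PBE0-D3(BJ)/def2-SVP//B3LYP-D3(BJ)/def2-SVP, in electronic energy in the gas phase, lowers the barrier, counted from the separated molecules, by 1.9 kcal/mol. Finally, going from B3LYP-D3(BJ)/def2-SVP to ωB97X-D/def2-SVP//B3LYP-D3(BJ)/def2-SVP, in electronic energy in the gas phase, raises the barrier, counted from the separated molecules, by 4.0 kcal/mol.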